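`C=C/[CH:6]=[CH:1]\[CH:5]=[CH:7]/[CH2:8]C1CCC1>>C=C[CH2:6]/[CH:1]=[CH:5]\[CH:7]=[CH:8]\C1CCC1`

`C=C/[CH:6]=[CH:1]\[CH:5]=[CH:7]/[CH2:8]c1ccc(C#N)cc1>>C=C[CH2:6]/[CH:1]=[CH:5]\[CH:7]=[CH:8]\c1ccc(C#N)cc1`

Read from left to right, both reactions drawn here are of one class: each is a [1,5]-sigmatropic hydrogen shift.

One thing differs between the two structures: the group on C8, a cyclobutyl ring in the cyclobutyl member and a 4-cyanophenyl ring in the 4-cyanophenyl member. Each starting molecule is an open chain of seven carbons with three conjugated double bonds: a terminal vinyl group, C1-C6 and C5-C7. C8 ends the chain as a saturated carbon bearing two hydrogens, H8 among them, and the group.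

The same bonds change in both reactions. The H8-C8 bond breaks and the H8-C6 bond forms, so a hydrogen passes from one end of the five-carbon stretch C8, C7, C5, C1, C6 to the other. C1-C6 and C5-C7 each drop to a single bond, and C5-C1 and C8-C7 each rise to a double bond.

The changed group is attached directly to C8, an atom that gives up its bond to H8. In the cyclobutyl member, C8 is bonded to a carbon of the four-membered ring. In the 4-cyanophenyl member, C8 is bonded to a benzene ring, and the cyano group stands on the ring carbon opposite that attachment, several bonds away from C8.

Each product keeps the terminal vinyl group, now on C6, which has become a methylene carbon bearing the former H8. The double bonds C1-C5 and C7-C8 stand next to each other, with the cyclobutyl or 4-cyanophenyl group on C8 at the end of the chain.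

At 1.0 kcal/mol or less a gap counts as too close to call; the barriers are given in electronic energy, in the gas phase; the zero of both barriers is the reactant at its lowest located minimum; the energies at both levels rest on the geometries optimised at B3LYP-D3(BJ)/def2-SVP.

For the cyclobutyl member the barrier at B3LYP-D3(BJ)/def2-SVP is 39.7 kcal/mol, for the 4-cyanophenyl member it is 35.7 kcal/mol; the 4-cyanophenyl member's is the lower by 4.0 kcal/mol.

At B3LYP-D3(BJ)/def2-TZVP, the cyclobutyl member has a barrier of 41.0 kcal/mol and the 4-cyanophenyl member one of 37.3 kcal/mol: the 4-cyanophenyl member has the lower barrier, by 3.7 kcal/mol.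

The cyclobutyl member's barrier moves by +1.3 kcal/mol from B3LYP-D3(BJ)/def2-SVP to B3LYP-D3(BJ)/def2-TZVP, the 4-cyanophenyl member's by +1.6 kcal/mol; with its sign, as the 4-cyanophenyl member's barrier less the cyclobutyl member's, the gap reads -4.0 kcal/mol and then -3.7 kcal/mol: a move of 0.3 kcal/mol.

With 243 pairs of 139 reactions of this class counted, barriers move by 1.5 kcal/mol in the median, gaps by 0.2 kcal/mol, each taken without its sign; in eight of ten pairs the gap moves by 0.4 kcal/mol at most; taken over the 113 pairs whose gap is called at B3LYP-D3(BJ)/def2-SVP: the same order at B3LYP-D3(BJ)/def2-TZVP in 102, the other order in none, too close to call in 11; this pair is one of those counted.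

Turning to a further pair of the class, take the gap at B3LYP-D3(BJ)/def2-SVP as the estimate of the gap at B3LYP-D3(BJ)/def2-TZVP, usually to within 0.4 kcal/mol; a single barrier is another matter: its median move, 1.5 kcal/mol, is at least twice the gap's, 0.2 kcal/mol; how true either level is lies outside these numbers.

This pair's gap moves by 0.3 kcal/mol, within the allowance of 0.4 kcal/mol; the order of the two holds, with the 4-cyanophenyl member the lower at B3LYP-D3(BJ)/def2-SVP as at B3LYP-D3(BJ)/def2-TZVP.

How often such an estimate holds was counted on some computed cases of the class; for further cases it may hold less often.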